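Look at what sits on the reacting atoms before anything else. In `CCC/[C:1](C)=[S+:9]/[O-:3]` the carbon C1 carries a methyl group and a propyl group and is double-bonded to the sulfur S9. The sulfur bears a formal plus charge, and the oxygen O3 on it bears a formal minus charge. The partner, `[CH:5]#[C:7]c1ncco1`, is a terminal alkyne. Its end carbon C5 carries a hydrogen, and its inner carbon C7 carries an oxazole ring, joined through the ring carbon between oxygen and nitrogen.

C1 and O3 sit at the two ends of a three-atom chain with S9 in the middle. Both ends bond to the alkyne, and a five-membered ring closes that holds C1, S9, O3, C5 and C7. In that ring C1-S9 drops to a single bond and C7-C5 drops to a double bond. There are two ways to pair the atoms. On the substituted carbon at carbon path, C1-C7 forms and O3-C5 forms, which gives `CCC[C@@:1]1(C)[S:9][O:3][CH:5]=[C:7]1c1ncco1`, with the oxazole-bearing carbon bonded to C1. On the substituted carbon at oxygen path, C1-C5 forms and O3-C7 forms, which gives `CCC[C@:1]1(C)[CH:5]=[C:7](c2ncco2)[O:3][S:9]1`, with the oxazole-bearing carbon bonded to O3. In either product C1 ends up bonded to methyl, propyl, S9 and a ring carbon, and the ring has one double bond, between C5 and C7.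

The forecaster reasoned that the free end C5 would be the most polarizable site of the alkyne and would carry its largest orbital coefficient. It reasoned that C5 should pair with C1 and that C7 should pair with O3. The forecaster argued that this pairing would keep two substituted carbons from standing side by side in the new ring. The forecaster thought that the oxazole ring would stay conjugated with the new double bond on C7. The forecaster expected that the substituted carbon at oxygen path would have the lower barrier, and it expected a clear gap to the other path.

Unless something else is named, an energy here is an electronic energy at ωB97M-V/def2-TZVP on geometries from B3LYP-D3(BJ)/def2-SVP in the gas phase, and a barrier is counted from the separated molecules. On the barriers themselves, the blind forecast that the substituted carbon at oxygen path would have the lower barrier does not hold: the barrier in electronic energy above the separated molecules at ωB97M-V/def2-TZVP//B3LYP-D3(BJ)/def2-SVP in the gas phase on the substituted carbon at oxygen path, 24.0 kcal/mol, is higher than that on the substituted carbon at carbon path, 19.7 kcal/mol. The blind forecast of 3.0 kcal/mol for the gap by which the substituted carbon at oxygen path would lie below the other, both barriers taken in electronic energy above the separated molecules at ωB97M-V/def2-TZVP//B3LYP-D3(BJ)/def2-SVP in the gas phase, came out 7.3 kcal/mol too large.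

How far have the new bonds come at each transition state? On each path the reacting atoms at the transition state form a ring of five atoms. Bond orders are Wiberg bond orders in the IAO basis, at B3LYP-D3(BJ)/def2-SVP. In the calculation, C1-C7 has made 24% of its change in bond order at the transition state of the substituted carbon at carbon path, and O3-C5 has made 36% of its change in bond order. In the optimised structure of the other pairing, C1-C5 has made 43% of its change in bond order at the transition state of the substituted carbon at oxygen path, while O3-C7 has made 17% of its change in bond order.

Now the two pairings side by side. Between them, the barrier in electronic energy above the separated molecules at ωB97M-V/def2-TZVP//B3LYP-D3(BJ)/def2-SVP in the gas phase of the substituted carbon at oxygen path lies 4.3 kcal/mol above that of the substituted carbon at carbon path, and the substituted carbon at carbon path is favoured over the substituted carbon at oxygen path, of the paths computed.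

What sets the two transition states apart? As for overall progress, the mean share of their change in bond order that the two forming bonds have made at the transition state of the substituted carbon at carbon path, 30%, and that at the transition state of the substituted carbon at oxygen path, 30%, are about the same. As for the place of the transition state along the path, the transition state is early in both paths. On the balance between the two new bonds, the synchronicity at the transition state of the substituted carbon at oxygen path, 0.56, is smaller than that at the transition state of the substituted carbon at carbon path, 0.79. At the transition state of the substituted carbon at oxygen path, C1-C5 is further along than O3-C7.

And the two products? Here the reaction energy in electronic energy between the separate, relaxed molecules of the two sides at ωB97M-V/def2-TZVP//B3LYP-D3(BJ)/def2-SVP in the gas phase on the substituted carbon at oxygen path, -50.6 kcal/mol, is higher than that on the substituted carbon at carbon path, -55.1 kcal/mol.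

The calculation carries a second pair of barriers, and there the barrier in electronic energy above the separated molecules at B3LYP-D3(BJ)/def2-SVP in the gas phase on the substituted carbon at carbon path, 8.7 kcal/mol, is lower than that on the substituted carbon at oxygen path, 12.9 kcal/mol.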